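The ring to keep in view is the one the reacting atoms form at the saddle point of `COc1ccc(/[CH:5]=[CH:3]\[O:1][CH2:2][CH:8]=[CH2:4])cc1>>COc1ccc([C@H:5]([CH2:4][CH:8]=[CH2:2])[CH:3]=[O:1])cc1`: six atoms, running C5, C3, O1, C2, C8, C4, in a chair. Now the two sides as drawn. The methoxyphenyl group stands on C5 on both sides. On the left, C5 is doubly bonded to C3, C3 carries O1, O1 carries C2, C2 is joined to C8, and C8 is doubly bonded to C4. On the right, C5 holds C4, and C3 is an aldehyde carbon. So C5-C4 forms and O1-C2 breaks. C3-O1 rises to a double bond, and C2-C8 rises to a double bond. C5-C3 drops to a single bond, and C8-C4 drops to a single bond. As drawn, from left to right, this step is a Claisen-type [3,3]-sigmatropic rearrangement of an allyl vinyl or allyl aryl ether, sulfide or amine.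

The saddle point and the minima on both sides were optimised at B3LYP-D3(BJ)/def2-SVP in the gas phase, and every other level here is a single point on those geometries. How high is the barrier at the level of the geometry? Where does the product lie against the reactant? And how far do those two numbers differ from level to level?

Unless something else is named, barriers are counted from the reactant at its lowest located minimum and given in electronic energy, in the gas phase, at B3LYP-D3(BJ)/def2-SVP. The climb to the saddle point comes out as a barrier of 24.5 kcal/mol in electronic energy above the reactant at its lowest located minimum at B3LYP-D3(BJ)/def2-SVP in the gas phase. For the whole step the calculation has a reaction energy that comes to -14.0 kcal/mol in electronic energy between the reactant and the product, each at its lowest located minimum at B3LYP-D3(BJ)/def2-SVP in the gas phase. Those two are my reference points for everything below.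

Now the single points, one name at a time, starting with the two levels on the other basis set. The first of them yields a barrier of 27.5 kcal/mol in electronic energy above the reactant at its lowest located minimum at B3LYP/6-31G(d)//B3LYP-D3(BJ)/def2-SVP in the gas phase. For the whole step it has a reaction energy that comes to -12.9 kcal/mol in electronic energy between the reactant and the product, each at its lowest located minimum at B3LYP/6-31G(d)//B3LYP-D3(BJ)/def2-SVP in the gas phase. With B3LYP-D3(BJ)/def2-SVP as the reference, B3LYP/6-31G(d)//B3LYP-D3(BJ)/def2-SVP gives a barrier, counted from the reactant at its lowest located minimum, that is 3.0 kcal/mol higher, in electronic energy in the gas phase. Its partner on that basis set yields a barrier of 22.3 kcal/mol in electronic energy above the reactant at its lowest located minimum at B3LYP-D3(BJ)/6-31G(d)//B3LYP-D3(BJ)/def2-SVP in the gas phase. The step itself then stands at a reaction energy that comes to -15.5 kcal/mol in electronic energy between the reactant and the product, each at its lowest located minimum at B3LYP-D3(BJ)/6-31G(d)//B3LYP-D3(BJ)/def2-SVP in the gas phase. With B3LYP-D3(BJ)/def2-SVP as the reference, B3LYP-D3(BJ)/6-31G(d)//B3LYP-D3(BJ)/def2-SVP gives a barrier, counted from the reactant at its lowest located minimum, that is 2.2 kcal/mol lower, in electronic energy in the gas phase.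

Next, the basis set of the geometry with another functional. Here the saddle point stands at a barrier of 28.1 kcal/mol in electronic energy above the reactant at its lowest located minimum at PBE0-D3(BJ)/def2-SVP//B3LYP-D3(BJ)/def2-SVP in the gas phase. The step comes to a reaction energy that comes to -15.2 kcal/mol in electronic energy between the reactant and the product, each at its lowest located minimum at PBE0-D3(BJ)/def2-SVP//B3LYP-D3(BJ)/def2-SVP in the gas phase. With B3LYP-D3(BJ)/def2-SVP as the reference, PBE0-D3(BJ)/def2-SVP//B3LYP-D3(BJ)/def2-SVP gives a barrier, counted from the reactant at its lowest located minimum, that is 3.6 kcal/mol higher, in electronic energy in the gas phase.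

The last two levels share one functional name and differ in basis set. The pair opens with a barrier of 31.8 kcal/mol in electronic energy above the reactant at its lowest located minimum at ωB97X-D/def2-SVP//B3LYP-D3(BJ)/def2-SVP in the gas phase. Beside it stands a reaction energy that comes to -17.1 kcal/mol in electronic energy between the reactant and the product, each at its lowest located minimum at ωB97X-D/def2-SVP//B3LYP-D3(BJ)/def2-SVP in the gas phase. With B3LYP-D3(BJ)/def2-SVP as the reference, ωB97X-D/def2-SVP//B3LYP-D3(BJ)/def2-SVP gives a barrier, counted from the reactant at its lowest located minimum, that is 7.3 kcal/mol higher, in electronic energy in the gas phase. The other member of the pair yields a barrier of 30.9 kcal/mol in electronic energy above the reactant at its lowest located minimum at ωB97X-D/def2-TZVP//B3LYP-D3(BJ)/def2-SVP in the gas phase. Its number for the step is a reaction energy that comes to -17.2 kcal/mol in electronic energy between the reactant and the product, each at its lowest located minimum at ωB97X-D/def2-TZVP//B3LYP-D3(BJ)/def2-SVP in the gas phase. With B3LYP-D3(BJ)/def2-SVP as the reference, ωB97X-D/def2-TZVP//B3LYP-D3(BJ)/def2-SVP gives a barrier, counted from the reactant at its lowest located minimum, that is 6.4 kcal/mol higher, in electronic energy in the gas phase.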